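Each end carbon of the chain in `C[C:5](=[CH:3]/N)/[C:2](C)=[CH:4]/N>>C[C:5]1=[C:2](C)[CH:4](N)[CH:3]1N` carries an amino group and a hydrogen, and each inner carbon carries a methyl group. In this step a carbon-carbon bond forms, a carbon-carbon single bond becomes a double bond and two carbon-carbon double bonds become single bonds; the steps of its class, steps that start from one molecule, taken from a public data set and computed anew, all share this pattern of bonds between the same elements. In the steps of one class the same bonds change and the same ones share an atom; the members have at most 10 non-hydrogen atoms. The reactant is one open-chain molecule, a diene whose carbons run C3, C5, C2, C4, with the double bonds C5-C3 and C2-C4 on either side of the single bond C5-C2. The two carbons that link up, C3 and C4, are the amino-bearing ends; C3 has the methyl-bearing C5 as its neighbour, and C4 has the methyl-bearing C2. C4-C3 forms between the two chain ends. C5-C3 drops to a single bond, C2-C4 drops to a single bond, and C5-C2 rises to a double bond. At the saddle point the reacting atoms form a ring of four atoms. The product is a cyclobutene: what is new is a ring of four carbons, closed by the single bond C4-C3, with its one double bond at C5-C2 between the two methyl-bearing carbons; C3 and C4 are now ring carbons with four single bonds each, bearing an amino group and a hydrogen. On geometries from B3LYP-D3(BJ)/def2-SVP throughout: electronic energies in the gas phase, with barriers from the minimum at the reactant end of the path. +1.4 kcal/mol: by so much this step's barrier moves from B3LYP-D3(BJ)/def2-SVP, 40.5 kcal/mol, to ωB97M-V/def2-TZVP, 41.9 kcal/mol. In its class, 388 steps computed alike, the same change comes to +1.2 kcal/mol in the median and to between -0.1 kcal/mol and +2.5 kcal/mol in eight of ten: this step lies inside that span. The class moves by +1.2 kcal/mol in the median, by less than its allowance; on a single step the median may help or not; for a next step computed alike expect the barrier at ωB97M-V/def2-TZVP within 1.3 kcal/mol of its barrier at B3LYP-D3(BJ)/def2-SVP plus the class's median: of the steps counted, eight of ten or more bear that out. For this step the sum of 40.5 kcal/mol and the median is 41.7 kcal/mol; the barrier at ωB97M-V/def2-TZVP is 41.9 kcal/mol, 0.2 kcal/mol away, within the allowance; without the median the distance is 1.4 kcal/mol. The 388 steps counted include this step.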